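`Fc1ccc([C:5]2=[CH:8][CH2:4][CH2:9]2)cc1`

Take C4-C9, C4-C8, C5-C9 and C8-C5 in `Fc1ccc([C:5]2=[CH:8][CH2:4][CH2:9]2)cc1>>Fc1ccc([C:5]([CH:8]=[CH2:4])=[CH2:9])cc1`: which of these bonds has to be made, which has to be broken, and which only changes its order? As drawn, from left to right, this step is an electrocyclic ring opening of a cyclobutene.

Start on the left. What do you have there? You have a ring of four carbons, running C5, C8, C4, C9 and back to C5, with one double bond in it, C8-C5. Now count the hydrogens as you go round. C8 carries one hydrogen. C4 and C9 are methylene carbons with two hydrogens each. C5, the other end of the double bond, carries no hydrogen; it bears the ring's one substituent, a benzene ring with a fluorine para to the point of attachment. That aryl group and its fluorine take part in none of the bond changes as drawn.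

Which bond has to go? You lose one bond outright: C4-C9 breaks, the single bond joining the two methylene carbons. Does any new pair of atoms become bonded? None does, and each remaining change is a change of order between atoms that are already neighbours. C8-C5 drops to a single bond. C4-C8 rises to a double bond, and C5-C9 rises to a double bond.

And what do you hold on the right? The four-membered ring has opened to a chain, and what is new is a diene with methylene ends at C4 and C9, its aryl group on C5 and one hydrogen on C8.

Geometries from B3LYP-D3(BJ)/def2-SVP; on them electronic energies in the gas phase, barriers from the reactant at its lowest located minimum. +1.5 kcal/mol: by so much this step's barrier moves from B3LYP-D3(BJ)/def2-SVP, 35.5 kcal/mol, to ωB97M-V/def2-TZVP, 37.0 kcal/mol. The class's own record, 208 steps computed alike: a median move of +3.4 kcal/mol, eight of ten from +1.7 kcal/mol to +4.7 kcal/mol: this step lies under the lower end of that span. For a next step of this class computed alike: add the class's median to the barrier at B3LYP-D3(BJ)/def2-SVP and allow for 1.7 kcal/mol: so near the sum came to the barrier at ωB97M-V/def2-TZVP in eight of ten or more of these steps. On this step itself 35.5 kcal/mol with the median added gives 38.9 kcal/mol, 1.9 kcal/mol from the 37.0 kcal/mol at ωB97M-V/def2-TZVP: outside that allowance.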